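`C[C:1](C)=[N+:5]=[N-:2].Fc1cc(F)cc(C[C:4]#[CH:7])c1`

Two methyl groups sit on C1, the carbon end of the diazo group, and N5 links C1 to the terminal nitrogen N2. In the alkyne, C7 carries a hydrogen, and C4 carries a methylene group joined to a difluorophenyl ring.

The step as drawn is `C[C:1](C)=[N+:5]=[N-:2].Fc1cc(F)cc(C[C:4]#[CH:7])c1>>C[C:1]1(C)[N:5]=[N:2][C:4](Cc2cc(F)cc(F)c2)=[CH:7]1`. As drawn, from left to right, this step is a 1,3-dipolar cycloaddition of a diazo compound to an alkyne. Two new bonds, C1-C7 and N2-C4, form, and a ring of five atoms closes. C1-N5 drops to a single bond, and C4-C7 drops from a triple to a double bond.

How high should the barrier be? The forecaster reasoned that the benzylic group would neither strongly activate nor deactivate the alkyne. It judged the alkyne essentially unactivated, which it thought would push the barrier up. The forecaster reasoned that the two methyl groups would help by raising the filled orbital of the dipole. It expected them to hinder the approach at C1-C7 as well.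

And how much energy should the step release? The forecaster reasoned that two pi bonds would be traded for two sigma bonds. It expected the product to lie downhill of the reactants.

Now the height of the saddle point. What follows is electronic energy at ωB97M-V/def2-TZVP on geometries from B3LYP-D3(BJ)/def2-SVP in the gas phase, with each barrier counted from the separated molecules, wherever nothing else is named. The climb comes out as a barrier of 11.4 kcal/mol at ωB97M-V/def2-TZVP//B3LYP-D3(BJ)/def2-SVP in the gas phase, in electronic energy, above the separated molecules. The blind forecast of 14.0 kcal/mol for the barrier in electronic energy above the separated molecules at ωB97M-V/def2-TZVP//B3LYP-D3(BJ)/def2-SVP in the gas phase lies 2.6 kcal/mol over the calculated value.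

Does the kind of energy change that figure? Zero-point energy is the vibrational energy that a molecule keeps even at absolute zero. Including it, the step shows a barrier of 12.4 kcal/mol at ωB97M-V/def2-TZVP//B3LYP-D3(BJ)/def2-SVP in the gas phase, in electronic energy with zero-point energy, above the separated molecules. Enthalpy brings a barrier of 11.8 kcal/mol at ωB97M-V/def2-TZVP//B3LYP-D3(BJ)/def2-SVP in the gas phase, in enthalpy, above the separated molecules. The harmonic free energy comes to a barrier of 24.6 kcal/mol at ωB97M-V/def2-TZVP//B3LYP-D3(BJ)/def2-SVP in the gas phase, in free energy (harmonic, 1 atm), above the separated molecules. Treating the low modes after Grimme gives a barrier of 25.8 kcal/mol at ωB97M-V/def2-TZVP//B3LYP-D3(BJ)/def2-SVP in the gas phase, in free energy (low modes after Grimme, 1 atm), above the separated molecules. A change of standard state then leads to a barrier of 23.9 kcal/mol at ωB97M-V/def2-TZVP//B3LYP-D3(BJ)/def2-SVP in the gas phase, in free energy (low modes after Grimme, 1 M), above the separated molecules, and its harmonic counterpart is a barrier of 22.7 kcal/mol at ωB97M-V/def2-TZVP//B3LYP-D3(BJ)/def2-SVP in the gas phase, in free energy (harmonic, 1 M), above the separated molecules.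

From where is the climb counted? Up to here the count started from the separated molecules. The two partners also form a complex at the reactant end of the path. Starting from that complex, the step has a barrier of 18.1 kcal/mol at ωB97M-V/def2-TZVP//B3LYP-D3(BJ)/def2-SVP in the gas phase, in electronic energy, above the complex of the two partners. The same start gives a barrier of 19.3 kcal/mol at ωB97M-V/def2-TZVP//B3LYP-D3(BJ)/def2-SVP in the gas phase, in free energy (low modes after Grimme, 1 M), above the complex of the two partners. The distance between the two zeros has a figure of its own. Counted from the complex of the two partners the barrier in electronic energy at B3LYP-D3(BJ)/def2-SVP in the gas phase is 9.0 kcal/mol higher than counted from the separated molecules. The depth of the complex is no sharp number here: in a double-zeta basis close partners borrow each other's basis functions, and that lowers both the complex and the transition state by a few kcal/mol against the separated molecules.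

Where does the step lead? The product is `CC1(C)C=C(Cc2cc(F)cc(F)c2)N=N1`, with the new ring in place.

The path has a reaction energy of -54.0 kcal/mol at ωB97M-V/def2-TZVP//B3LYP-D3(BJ)/def2-SVP in the gas phase, in electronic energy, between the minima at the two ends of the path. The same path has a reaction energy of -47.7 kcal/mol at B3LYP-D3(BJ)/def2-SVP in the gas phase, in electronic energy, between the minima at the two ends of the path. The two sides show a reaction energy of -60.8 kcal/mol at ωB97M-V/def2-TZVP//B3LYP-D3(BJ)/def2-SVP in the gas phase, in electronic energy, between the separate, relaxed molecules of the two sides. The blind forecast of -45.0 kcal/mol for the reaction energy in electronic energy between the separate, relaxed molecules of the two sides at ωB97M-V/def2-TZVP//B3LYP-D3(BJ)/def2-SVP in the gas phase lies 15.8 kcal/mol over the calculated value.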